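In `C[C@@H:8](c1cc(F)cc(F)c1)/[CH:2]=[CH:1]\[CH:9]=[CH2:6]>>C/[C:8](c1cc(F)cc(F)c1)=[CH:2]/[CH:1]=[CH:9]\[CH3:6]`, the bond to make is H8-C6 and the bond to break is H8-C8. As drawn, from left to right, this step is a [1,5]-sigmatropic hydrogen shift. The reactant is an open chain of six carbons. One end of it is a terminal methylene, C6, doubly bonded to C9. C9 is singly bonded to C1, and C1 is doubly bonded to C2, which gives a diene running C6, C9, C1, C2. C2 is bonded to C8, a saturated carbon that carries four different groups: H8, a methyl group, the diene chain, and a phenyl ring with fluorine at both meta positions. C8 is drawn as a stereocentre with a defined configuration. The double bond between C2 and C1 is drawn with C8 and C9 on the same side of it. H8 is the one hydrogen on C8. The aryl ring and the methyl group stay attached to C8 as drawn, and neither carries a labelled atom. The hydrogen leaves C8 and lands on C6, the other end of the five-carbon stretch C8, C2, C1, C9, C6. Along that stretch, C8-C2 rises to a double bond, C1-C9 rises to a double bond, C2-C1 drops to a single bond and C9-C6 drops to a single bond. The product `[CH3:6]/[CH:9]=[CH:1]\[CH:2]=[C:8](\C)c1cc(F)cc(F)c1` is again a diene, with new double bonds at C8-C2 and C1-C9. C8 now bears the methyl group and the aryl ring and has lost its stereocentre, and C6 has become a methyl group holding the former H8. On geometries from B3LYP-D3(BJ)/def2-SVP throughout: electronic energies in the gas phase, with barriers from the reactant at its lowest located minimum. From B3LYP/def2-SVP to B3LYP-D3(BJ)/def2-SVP this step's barrier goes from 36.3 kcal/mol to 33.4 kcal/mol: by -2.9 kcal/mol. Eight of ten of the 502 steps of its class computed alike show a move between -2.9 kcal/mol and +0.6 kcal/mol, with a median of -1.2 kcal/mol: this step lies at the lower edge of that span. The barrier at B3LYP/def2-SVP with the class's median added came within 1.8 kcal/mol of the barrier at B3LYP-D3(BJ)/def2-SVP in eight of ten or more of these steps: allow for as much on a next step of the class. Tried on this step: 35.1 kcal/mol expected, 33.4 kcal/mol found at B3LYP-D3(BJ)/def2-SVP: off by 1.7 kcal/mol, inside the allowance.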